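`CO[C:4](=[O:5])[N-:8][N+:1]#[C:3]C#N>>CO[c:4]1[o:5][c:3](C#N)[n:1][n:8]1`

`CO[C:4](=[O:5])[N-:8][N+:1]#[C:3]c1ccc(C(F)(F)F)cc1>>CO[c:4]1[o:5][c:3](-c2ccc(C(F)(F)F)cc2)[n:1][n:8]1`

The two reactions shown share their class: either one, taken from left to right as drawn, is a ring closure of an N-acyl nitrile imine to a 1,3,4-oxadiazole.

Both members share the same working end: a methyl ester whose carbonyl carbon C4 has a double bond to O5 and a single bond to N8. N8 carries a formal negative charge and is joined to N1, which carries a formal positive charge, and N1 has a triple bond to C3. That one open-chain molecule is the whole left-hand side of each reaction. The right-hand side is again one molecule, with no atom gained or lost: a five-membered ring of C4, O5, C3, N1 and N8, with the methoxy group on C4.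

The new bond is C3-O5, and it closes the ring. With the ring's double bonds written out, C4-O5 drops to a single bond and N8-C4 rises to a double bond. C3-N1 is drawn triple on the left and double on the right. Both formal charges are gone on the right.

The one thing changed is the group on C3. The cyano member has a cyano group there, attached through its carbon. The 4-(trifluoromethyl)phenyl member has a benzene ring attached through one ring carbon, with the trifluoromethyl group on the ring carbon directly across from it. On both sides of each reaction, the group sits right on C3, an atom whose bonds change; on the right-hand side, C3 is the ring atom between O5 and N1.

Structures are not part of the comparison: reactants and products are those optimised at B3LYP-D3(BJ)/def2-SVP for both levels; a reaction energy is, for both members, the difference between the reactant and the product, each at its lowest located minimum, left-hand side subtracted from right-hand side; the reaction energies compared are electronic ones, for the gas phase; a difference of 1.0 kcal/mol or less is too close to call; above that, the lower reaction energy is the more negative or less positive one.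

Taken at M06-2X/def2-TZVP, the reaction energy is -25.2 kcal/mol in the cyano member's case and -31.5 kcal/mol in the 4-(trifluoromethyl)phenyl member's, so that the 4-(trifluoromethyl)phenyl member lies 6.3 kcal/mol lower.

The reaction energies at ωB97M-V/def2-TZVP are -29.2 kcal/mol (the cyano member) and -34.9 kcal/mol (the 4-(trifluoromethyl)phenyl member), so that the 4-(trifluoromethyl)phenyl member lies 5.7 kcal/mol lower.

The 4-(trifluoromethyl)phenyl member's reaction energy less the cyano member's equals the energy of an exchange on paper, in which the 4-(trifluoromethyl)phenyl member's reaction runs forwards and the cyano member's backwards.

The shifts from M06-2X/def2-TZVP to ωB97M-V/def2-TZVP are -4.0 kcal/mol (the cyano member) and -3.4 kcal/mol (the 4-(trifluoromethyl)phenyl member): the difference goes from -6.3 kcal/mol to -5.7 kcal/mol, a change of 0.6 kcal/mol.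

For this class the count runs over 56 pairs, which draw on 53 reactions: 0.1 kcal/mol is the median size of a difference's change, 3.4 kcal/mol that of a reaction energy's shift; in eight pairs out of ten the change is 0.3 kcal/mol or less; ranking is possible at M06-2X/def2-TZVP for 33 pairs: at ωB97M-V/def2-TZVP the ranking comes out the same in 33, opposite in none, too close to call in none; this pair is part of that count.

Given a further pair from this class, the difference at M06-2X/def2-TZVP is kept as the estimate at ωB97M-V/def2-TZVP, with 0.3 kcal/mol either way covering eight cases out of ten; in 33 of the 33 ranked pairs the lower member stays the same; the 0.1 kcal/mol of a difference compares with 3.4 kcal/mol for a reaction energy on its own: at least double; the accuracy of either level is not what these counts test.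

For this pair the rule is off by 0.6 kcal/mol, a miss outside the 0.3 kcal/mol that covers eight pairs in ten; at M06-2X/def2-TZVP as at ωB97M-V/def2-TZVP, the lower reaction energy belongs to the 4-(trifluoromethyl)phenyl member.

How often such an estimate holds was counted on some computed cases of the class; for further cases it may hold less often.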